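Can you take me through this step and tell me what its barrier comes to? Start from the drawing, `C[Si:1](C)(C)[CH2:4][C:5](C1CC1)=[O:9]>>C[Si:1](C)(C)[O:9][C:5](C1CC1)=[CH2:4]`, where three methyl groups sit on Si1 and a cyclopropyl group sits on C5. The step drawn here, read from left to right, is a 1,3-shift of a silyl group from carbon to oxygen.

Take the reactant atom by atom. Si1 holds its three methyl groups and has C4 as its fourth neighbour. C4 is a methylene carbon with two hydrogens, and it links Si1 to C5. C5 is a carbonyl carbon, so this molecule is a ketone: C5 has a double bond to O9, a single bond to C4 and a single bond to the cyclopropyl group. That group is a ring of three carbons, and it is drawn unchanged on both sides of the arrow. O9 is bonded to C5 alone, and no atom in the molecule bears a formal charge.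

Now read the changes between the two drawings, taking each bond in turn. Si1-O9 forms, between two atoms that share no bond in the ketone. Si1-C4 breaks. C4-C5 rises to a double bond. C5-O9 drops to a single bond. So one bond forms, one breaks and two change their order.

The product is a silyl enol ether. Its new bonds are Si1-O9 and the double bond C4-C5: O9 now bears Si1 and C5, Si1 bears O9 and the three methyl groups, and C4 is a methylene end with its two hydrogens.

Gas phase, electronic energies, barriers from the reactant at its lowest located minimum; the geometries come from B3LYP-D3(BJ)/def2-SVP. At B3LYP-D3(BJ)/def2-SVP this step's barrier is 34.1 kcal/mol, at ωB97M-V/def2-TZVP 30.6 kcal/mol: a move by -3.5 kcal/mol. Eight of ten of the 118 steps of its class computed alike show a move between -4.1 kcal/mol and -2.7 kcal/mol, with a median of -3.5 kcal/mol: this step lies inside that span. Add the class's median to a barrier at B3LYP-D3(BJ)/def2-SVP: in eight of ten or more of these steps the sum lay within 0.8 kcal/mol of the barrier at ωB97M-V/def2-TZVP; on a next step of the class allow for as much. On this step itself 34.1 kcal/mol with the median added gives 30.6 kcal/mol, 0.0 kcal/mol from the 30.6 kcal/mol at ωB97M-V/def2-TZVP: within that allowance; taken as it is, the barrier at B3LYP-D3(BJ)/def2-SVP misses that at ωB97M-V/def2-TZVP by 3.5 kcal/mol; this step is one of the 118 steps counted.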